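Let us start with what is on the board. The reactant `C=[C:3]1[C:7](=O)[O:5][C:4]1(C)C` is a four-membered lactone. Going round the ring we have C3, C7, O5 and C4. C3 carries a methylene group through an exocyclic double bond. C7 is the carbonyl carbon. C4 carries two methyl groups and is bonded to the ring oxygen O5. The products are the allene `C=[C:3]=[C:4](C)C` and carbon dioxide, `O=[C:7]=[O:5]`. Two ring bonds have to go: C7-C3 breaks and C4-O5 breaks. What remains of the ring, C4-C3, rises to a double bond, and C7-O5 rises to a double bond as well. The whole change is `C=[C:3]1[C:7](=O)[O:5][C:4]1(C)C>>C=[C:3]=[C:4](C)C.O=[C:7]=[O:5]`, and the reacting atoms at the transition state form a ring of four.

What would one say from the drawing alone? The forecaster reasoned that stretching C4-O5 would put positive character on a tertiary carbon next to the exocyclic double bond. It reasoned that the negative character would be taken up by the carboxylate-like end at C7 and O5. C4-O5 was therefore expected to give way before C7-C3, and the latter was expected to collapse as carbon dioxide departs. The forecaster pictured a single transition state with no intermediate, so the path should run in one stage. For the height, the forecaster argued that the stabilisation at C4 and the opening of the small ring should ease the climb, while the allene should push it back up. The forecaster judged that the transition state should lie roughly midway along the path, since it thought the energy release moderate and the two cuts unequally advanced.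

Now we walk the path itself. Two conventions before any number goes on the board: unless something else is named, an energy here is an electronic energy at B3LYP-D3(BJ)/def2-SVP in the gas phase, and a barrier is counted from the minimum at the reactant end of the path. And by bond order is meant the Wiberg bond order in the IAO basis.

We go straight to the top of the profile and look at the two ring bonds that are being cut. There, 58% into the stretch of the path in which the bonds change, the electronic energy at B3LYP-D3(BJ)/def2-SVP in the gas phase stands at 39.8 kcal/mol above the minimum at the reactant end of the path; C7-C3 is 1.73 Å long (bond order 0.60), C4-O5 is 2.35 Å long (0.10). For the climb the calculation finds a barrier of 39.8 kcal/mol in electronic energy above the minimum at the reactant end of the path at B3LYP-D3(BJ)/def2-SVP in the gas phase. On the same geometry, the second method yields a barrier of 45.0 kcal/mol in electronic energy above the minimum at the reactant end of the path at ωB97M-V/def2-TZVP//B3LYP-D3(BJ)/def2-SVP in the gas phase. As to the height, the blind forecast of 38.0 kcal/mol for the barrier in electronic energy above the minimum at the reactant end of the path at B3LYP-D3(BJ)/def2-SVP in the gas phase lies 1.8 kcal/mol under the calculated value and counts as a hit.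

With the saddle point's bond orders on the board, we can ask about the sequence of the two cuts. The blind forecast that C4-O5 would change before C7-C3 along the path holds: along the path C7-C3 lags behind C4-O5.

Where does this saddle point sit, judged by the bonds? On its position, the forecast that the transition state would be central does not hold: judged by how far the bond changes have come, the transition state is late.

What is left to look at is the far side, where carbon dioxide separates from the allene. We again watch the distance from C3 to C7 and from C4 to O5. Close to the end, 97% into the stretch of the path in which the bonds change, the electronic energy at B3LYP-D3(BJ)/def2-SVP in the gas phase stands at 19.1 kcal/mol above the minimum at the reactant end of the path; C7-C3 is 2.24 Å long (bond order 0.10), C4-O5 is 2.54 Å long (0.02).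

One question remains, namely whether anything interrupts the run from lactone to fragments. Regarding the shape of the profile: the blind forecast that the path would run in one stage holds: the path runs in one stage.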